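`[CH2:9]1[CH2:5][CH:2]([CH2:7][CH2:3][N:4]1/[C:6](=[N:1]/[H])N)[CH2:8]COC([C@H](NC(c1cc(ccc1)/C(N)=N/[H])=O)c1ccccc1)=O`

We start with the rings: a benzene ring carrying an amidine and an amide, a phenyl ring on the carbon next to the amide nitrogen, and a piperidine ring reached from that carbon through an ester and an ethylene link ending at C8. No ring shares an atom with another. On N4 sits another amidine, joined through C6, with N1 doubly bonded to C6. Here it is on the board: `[CH2:9]1[CH2:5][CH:2]([CH2:7][CH2:3][N:4]1/[C:6](=[N:1]/[H])N)[CH2:8]COC([C@H](NC(c1cc(ccc1)/C(N)=N/[H])=O)c1ccccc1)=O`. The moving part, C7-C3-N4-C9-C5-C2, runs round the piperidine ring. The step is a piperidine ring leaving its chair. In the chair, C8 on C2 is equatorial. The origin of both energies and geometries is OrbMol v2, which is a neural network potential.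

The forecaster began from the familiar cost of taking a saturated ring of this kind from chair to boat-like form, paid in eclipsing along the carbon-carbon bonds at the saddle point and in lost staggering at the end. It then reasoned that N4, sharing its lone pair with the carbon-nitrogen double bond through C6, was flattened, carried fewer eclipsing hydrogens than a ring methylene and tolerated a smaller torsion, which should lower the barrier a little. It weighed against this the bulky group on N4 pressing on the hydrogens of C3 and C9, a clash only partly relieved on twisting. It judged that the chain on C2 could take a pseudo-equatorial seat in the boat-like form and add only a small penalty. The remote ester and far amidine might fold back, it assumed, but such contacts were likely kept along the path. It therefore settled on a barrier slightly below the parent ring's and an end point well above the chair.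

Now we read the calculation. The potential was trained to match ωB97M-V/def2-TZVPD. A chair stands at the start and a boat-like form at the end. The angle sum at N4 is about 345° in the chair, 360° at the saddle and about 360° in the boat-like form. The ring's puckering amplitude moves from 0.56 Å through 0.58 Å at the transition state to 0.73 Å. N4-C6 turns as well on the way. The tilt about N4-C6, counted from flat, measures about 10° in the transition structure. The measure is gas-phase electronic energy, from the starting minimum, except where stated. We put an 8.0 kcal/mol barrier in electronic energy on the board. The path began from a single starting conformer. On the barrier in electronic energy the forecaster said 9.8 kcal/mol, which is 1.8 kcal/mol too high. Beside it we write a free energy barrier of 7.9 kcal/mol at 298 K (Grimme's treatment of low modes). The end lies 6.0 kcal/mol above the start in electronic energy. In free energy at 298 K the end lies at 5.5 kcal/mol against the start. We also note 2.0 kcal/mol in electronic energy for the reverse step. For end minus start in electronic energy the forecast was 5.0 kcal/mol, 1.0 kcal/mol too low. The inverted chair lies beyond this step and was not calculated.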